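`CC(=O)O/C(C)=[C:3]1/[CH2:2][C:1](=O)[O:4]1>>CC(=O)OC(C)=[C:3]=[CH2:2].O=[C:1]=[O:4]`

`C/C(c1ccccn1)=[C:3]1\[CH2:2][C:1](=O)[O:4]1>>CC(c1ccccn1)=[C:3]=[CH2:2].O=[C:1]=[O:4]`

Each of the two reactions drawn here, read from left to right, is a loss of carbon dioxide from a 4-alkylidene beta-lactone to an allene.

The single change between the two structures is the group on the alkene carbon outside the ring: the acetoxy member carries an acetoxy group there, bound through its ester oxygen, and the 2-pyridyl member carries a pyridine ring, bound through the carbon next to the ring nitrogen. Each reactant is built on a four-membered lactone ring. Its atoms are the carbonyl carbon C1, the methylene carbon C2, the alkene carbon C3 and the ring oxygen O4, which is bonded to both C1 and C3. C3 is joined by a double bond to the unlabelled carbon outside the ring, and that carbon bears a methyl group and the changed group. The changed group thus stands on an atom next to C3, and not on a labelled atom. In both members two bonds break, C2-C1 and O4-C3, and no new bond forms between atoms that were apart. C2-C3 rises to a double bond, and C1-O4 rises to a double bond. C1 departs with both its oxygens as carbon dioxide. C2, C3 and the unlabelled carbon remain as the allene, with a methylene end at C2 and the methyl group and the changed group at the other end.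

The kind of energy and the level stay the same throughout: electronic energy, at B3LYP-D3(BJ)/def2-SVP; gaps of 1.0 kcal/mol or less are left uncalled; for either member a barrier is the height above the reactant at its lowest located minimum; one set of geometries, from the gas phase, serves both media. In the gas phase one finds a barrier of 48.5 kcal/mol for the acetoxy member and of 47.8 kcal/mol for the 2-pyridyl member: 0.7 kcal/mol apart, and so too close to call. In a conductor-like polarizable continuum model of toluene the calculation gives 48.4 kcal/mol for the acetoxy member and 46.5 kcal/mol for the 2-pyridyl member: the 2-pyridyl member has the lower one, by 1.9 kcal/mol. The barriers move by -0.1 kcal/mol for the acetoxy member and by -1.3 kcal/mol for the 2-pyridyl member between the gas phase and the conductor-like model of toluene: the gap (the 2-pyridyl member's barrier less the acetoxy member's) goes from -0.7 kcal/mol to -1.9 kcal/mol and so moves by 1.2 kcal/mol. Over 48 counted pairs, made of 48 reactions of this class, the same change of medium moves a barrier by 1.3 kcal/mol in the median and a pair's gap by 0.7 kcal/mol, sizes without sign; eight of ten gaps move by 1.3 kcal/mol or less; of the 35 pairs whose gap is called in the gas phase, the order is kept in the conductor-like model of toluene by 32, turned round by none and too close to call for 3; this pair is one of those counted. As for a further pair of this class, take the gap in the gas phase as the estimate of the gap in the conductor-like model of toluene, usually to within 1.3 kcal/mol; a single barrier moves further, though by less than twice as much: 1.3 kcal/mol in the median against 0.7 kcal/mol; none of these numbers says how accurate the continuum model is. Here the gap moves by 1.2 kcal/mol and so lies within the 1.3 kcal/mol that eight of ten keep; the order of the two is too close to call in the gas phase and called in the conductor-like model of toluene, with the 2-pyridyl member the lower.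

How often such an estimate holds was counted on some computed cases of the class; for further cases it may hold less often.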